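`C[C@@H:3]1[C:6](=O)[O:9][CH2:7]1`

Four bonds have to change in this one: C3-C6, C7-O9, C3-C7 and O9-C6, as you can read from `C[C@@H:3]1[C:6](=O)[O:9][CH2:7]1>>C[CH:3]=[CH2:7].O=[C:6]=[O:9]`. What changes in this step is this: a carbon-carbon bond breaks, a carbon-oxygen bond breaks, a carbon-carbon single bond becomes a double bond and a carbon-oxygen single bond becomes a double bond; the class of this step holds steps that start from one molecule, taken from two public data sets and computed anew, that share one pattern of such changes with it. The class takes in which changing bonds share an atom and leaves out all else in a structure; in size the members go up to 9 non-hydrogen atoms.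

What are you looking at? The reactant is a cyclic ester, a lactone whose ring holds four atoms. What sits on each ring atom? C3 carries a methyl group and one hydrogen, and it is the stereocentre of the molecule. C6 is the carbonyl carbon, bonded to C3 and to the ring oxygen O9, with its second oxygen outside the ring. C7 is a methylene carbon lying between O9 and C3.

What has to go? C3-C6 breaks and C7-O9 breaks, and you lose the ring. What is new? C3-C7 rises to a double bond: this is propene, with C3 bearing the methyl group and one hydrogen, and C7 as its methylene end. O9-C6 rises to a double bond, and C6 leaves with its two oxygens as carbon dioxide. And the saddle point between these two ends? There the reacting atoms C3, C6, O9 and C7 form a ring of four atoms.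

Both barriers are electronic energies in the gas phase, counted from the minimum at the reactant end of the path, on geometries from B3LYP-D3(BJ)/def2-SVP. This step's barrier is 41.3 kcal/mol at B3LYP/def2-SVP and 40.7 kcal/mol at B3LYP-D3(BJ)/def2-SVP: it moves by -0.6 kcal/mol. For that change the class's median is -0.5 kcal/mol over 99 steps computed alike; eight of ten lie between -0.8 kcal/mol and -0.2 kcal/mol; this step lies inside that span. For a next step of this class computed alike: add the class's median to the barrier at B3LYP/def2-SVP and allow for 0.3 kcal/mol: in eight of ten or more of these steps the sum lay that near the barrier at B3LYP-D3(BJ)/def2-SVP. Taken as it is, this step's barrier at B3LYP/def2-SVP misses the one at B3LYP-D3(BJ)/def2-SVP by 0.6 kcal/mol; once the median is added the distance is 0.1 kcal/mol (the sum: 40.8 kcal/mol): within the allowance. This step belongs to the 99 steps counted.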